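Both alkene carbons that react carry a ketone carbonyl as a direct neighbour, and the partner brings a methylene end with two hydrogens: `[CH2:1]=[N+:9]=[N-:3].CC(=O)C1=CC(=O)[CH:5]=[CH:8]C1=O>>CC(=O)C1=CC(=O)[C@@H:5]2[N:3]=[N:9][CH2:1][C@@H:8]2C1=O`.

The step drawn here, read from left to right, is a 1,3-dipolar cycloaddition of a diazo compound to an alkene.

One molecule is diazomethane, a chain of three atoms: the carbon C1, the central nitrogen N9 with a formal positive charge, and the end nitrogen N3 with a formal negative charge. The other is a benzoquinone, a six-membered ring with two ketone carbonyls facing each other across it. C5 and C8 are adjacent ring carbons joined by a double bond, and each bears one hydrogen. The ring's second carbon-carbon double bond lies on the opposite side, with an acetyl group on one of its carbons and a hydrogen on the other. The carbonyl beside C8 is bonded to the carbon with the acetyl group, and the carbonyl beside C5 is bonded to the carbon with the hydrogen, so the two ends of the reacting double bond differ as drawn.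

Two bonds form, C1-C8 and N3-C5: the methylene carbon joins C8, and the end nitrogen joins C5. C8-C5 drops to a single bond, and C1-N9 drops to a single bond. N9-N3 is drawn as a double bond on both sides of the arrow.

The product has a new five-membered ring of C1, N9, N3, C5 and C8, fused to the six-membered ring. C5 now bears N3 and C8 bears C1, each with its one hydrogen, and the formal charges are gone.

Gas phase, electronic energies, barriers from the separated molecules; the geometries come from B3LYP-D3(BJ)/def2-SVP.

This step's barrier reads 12.6 kcal/mol at B3LYP/def2-SVP and 5.3 kcal/mol at B3LYP-D3(BJ)/def2-SVP, a move by -7.3 kcal/mol.

Over 633 steps of the class, computed alike, that change has a median of -8.4 kcal/mol; its middle eight tenths run from -10.2 kcal/mol to -6.8 kcal/mol: this step lies inside that span.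

In eight of ten or more of these steps the class's median, added to the barrier at B3LYP/def2-SVP, gave the barrier at B3LYP-D3(BJ)/def2-SVP to within 1.8 kcal/mol: on a next step of the class computed alike allow for that much.

This step's own sum, 4.2 kcal/mol, misses its barrier at B3LYP-D3(BJ)/def2-SVP by 1.1 kcal/mol: within the allowance.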